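`C[C@@H:3](C1OCCO1)[C:4](=O)[CH:7]=[N+:6]=[N-:9]>>C[C@@H:3](C1OCCO1)[CH:7]=[C:4]=O.[N:6]#[N:9]`

`C[C@@H:3](c1ccoc1)[C:4](=O)[CH:7]=[N+:6]=[N-:9]>>C[C@@H:3](c1ccoc1)[CH:7]=[C:4]=O.[N:6]#[N:9]`

The two reactions shown share their class: either one, taken from left to right as drawn, is a Wolff rearrangement.

Same core in the 1,3-dioxolan-2-yl member and the 3-furyl member. On the left-hand side of each stands one molecule, a diazo ketone: C3 carries a methyl group and is bonded to the carbonyl carbon C4, C4 is bonded to C7, and C7 carries the diazo unit N6 and N9. On the right-hand side of each stand two molecules, a ketene and molecular nitrogen. Bond changes, the same for both members: C3-C7 forms, a link the left-hand side lacks. C3-C4 breaks. C7-N6 breaks, and N6 and N9 stand as a separate molecule. C4-C7 rises to a double bond, which makes the ketene's chain of C7, C4 and the carbonyl oxygen. N6-N9 is drawn double on the left and triple on the right. The one changed group is the ring on C3. In the 1,3-dioxolan-2-yl member it is a saturated five-membered ring with two oxygens, joined through the carbon between them. In the 3-furyl member it is a furan ring with one oxygen, joined through a carbon with no oxygen neighbour. On both sides that group sits directly on C3, one of the atoms whose bonds change. Its neighbour through C3 is C4 on the left-hand side and C7 on the right-hand side.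

Which member has the lower, that is the more negative, reaction energy is said only for differences above 1.0 kcal/mol; structures are not part of the comparison: reactants and products are those optimised at B3LYP-D3(BJ)/def2-SVP for both levels; what is compared throughout is the electronic reaction energy in the gas phase; both reaction energies are defined alike: the difference between the separate, relaxed molecules of the two sides, with the left-hand side subtracted.

The 1,3-dioxolan-2-yl member's reaction energy at B3LYP-D3(BJ)/def2-SVP amounts to -23.1 kcal/mol, the 3-furyl member's to -20.4 kcal/mol: the 1,3-dioxolan-2-yl member is lower in reaction energy by 2.7 kcal/mol.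

The reaction energies at B3LYP-D3(BJ)/def2-TZVP are -28.8 kcal/mol (the 1,3-dioxolan-2-yl member) and -26.4 kcal/mol (the 3-furyl member); the 1,3-dioxolan-2-yl member's reaction energy is the lower of the two, by 2.4 kcal/mol.

Subtracting the 1,3-dioxolan-2-yl member's reaction energy from the 3-furyl member's gives the energy of a formal exchange: the 3-furyl member's reaction forwards, the 1,3-dioxolan-2-yl member's backwards.

From B3LYP-D3(BJ)/def2-SVP to B3LYP-D3(BJ)/def2-TZVP, -5.7 kcal/mol is the shift of the 1,3-dioxolan-2-yl member's reaction energy and -6.0 kcal/mol that of the 3-furyl member's; the difference was +2.7 kcal/mol and becomes +2.4 kcal/mol: a change of 0.3 kcal/mol.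

From 108 reactions of this class 135 pairs were formed and counted: one reaction energy shifts by 5.7 kcal/mol and a pair's difference by 0.4 kcal/mol (median sizes); in eight pairs out of ten the difference changes by 0.8 kcal/mol at most; 63 pairs can be ranked at B3LYP-D3(BJ)/def2-SVP, and at B3LYP-D3(BJ)/def2-TZVP the ranking is unchanged in 53, reversed in none and lost, as too close, in 10; this pair is part of that count.

Given a further pair from this class, the difference at B3LYP-D3(BJ)/def2-SVP is kept as the estimate at B3LYP-D3(BJ)/def2-TZVP, with 0.8 kcal/mol either way covering eight cases out of ten; in 53 of the 63 ranked pairs the lower member stays the same; one reaction energy alone shifts by 5.7 kcal/mol in the median, at least double the 0.4 kcal/mol of a difference; the counts compare one setting with the other and give no verdict on either level.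

In this pair the difference changes by 0.3 kcal/mol, within the rule's 0.8 kcal/mol; the 1,3-dioxolan-2-yl member stays the lower member, at B3LYP-D3(BJ)/def2-SVP and at B3LYP-D3(BJ)/def2-TZVP.

How often such an estimate holds was counted on some computed cases of the class; for further cases it may hold less often.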